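`C[c:5]1o[c:2](C)[cH:7][cH:4]1.Fc1cc(F)cc([CH:1]=[O:6])c1`

Let us start with what stands on the board. The furan carries a methyl group on each of C5 and C2, and the ring oxygen sits between those two carbons. C4 and C7, next to them, each carry a hydrogen. C1 is the aldehyde carbon, it bears the difluorophenyl ring, and O6 is its oxygen. We write the whole step as `C[c:5]1o[c:2](C)[cH:7][cH:4]1.Fc1cc(F)cc([CH:1]=[O:6])c1>>C[C@:5]12O[C@:2](C)([CH:7]=[CH:4]1)[O:6][C@H:1]2c1cc(F)cc(F)c1`.

The step drawn here, read from left to right, is a hetero-Diels-Alder reaction of a diene with a heterodienophile.

Two bonds form, C5-C1 and C2-O6. C1-O6 drops to a single bond, C5-C4 and C7-C2 drop to single bonds, and C4-C7 rises to a double bond. The reacting atoms form a ring of six atoms, and the path we follow is the exo one.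

How high should this climb be? The forecaster reasoned that the methyl groups would enrich the furan and that the fluorines would make the carbonyl a reasonable acceptor. The forecaster judged a carbonyl a poor dienophile, and it reasoned that the furan would have to surrender its ring pi system on the way up. Where should the step end? The forecaster reasoned that two new sigma bonds should outweigh the two pi bonds they replace. It thought the lost furan pi system, the lost conjugation of carbonyl and aryl ring, and the cost of the bridged skeleton should eat into that gain. It expected a step that ends downhill.

Now we turn to the calculation. Energies are given in electronic energy at ωB97M-V/def2-TZVP//B3LYP-D3(BJ)/def2-SVP in the gas phase and a barrier is counted from the separated molecules, unless something else is named. The saddle point gives us a barrier of 19.7 kcal/mol above the separated molecules, in electronic energy at ωB97M-V/def2-TZVP//B3LYP-D3(BJ)/def2-SVP in the gas phase. For that climb, the blind forecast of 28.0 kcal/mol for the barrier in electronic energy above the separated molecules at ωB97M-V/def2-TZVP//B3LYP-D3(BJ)/def2-SVP in the gas phase was 8.3 kcal/mol too high.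

We now walk along the kinds of energy. Next comes a barrier of 20.9 kcal/mol above the separated molecules, in electronic energy with zero-point energy at ωB97M-V/def2-TZVP//B3LYP-D3(BJ)/def2-SVP in the gas phase. One step on, we write down a barrier of 20.2 kcal/mol above the separated molecules, in enthalpy at ωB97M-V/def2-TZVP//B3LYP-D3(BJ)/def2-SVP in the gas phase. The free energy gives us a barrier of 34.4 kcal/mol above the separated molecules, in free energy (harmonic, 1 atm) at ωB97M-V/def2-TZVP//B3LYP-D3(BJ)/def2-SVP in the gas phase. The treatment of the low modes brings us to a barrier of 35.3 kcal/mol above the separated molecules, in free energy (low modes after Grimme, 1 atm) at ωB97M-V/def2-TZVP//B3LYP-D3(BJ)/def2-SVP in the gas phase.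

The standard state of a free energy is the reference concentration of each species, given as a molarity for dissolved molecules and as a pressure for a gas. The molar reference gives us a barrier of 32.5 kcal/mol above the separated molecules, in free energy (harmonic, 1 M) at ωB97M-V/def2-TZVP//B3LYP-D3(BJ)/def2-SVP in the gas phase. With the low modes treated as before, we have a barrier of 33.4 kcal/mol above the separated molecules, in free energy (low modes after Grimme, 1 M) at ωB97M-V/def2-TZVP//B3LYP-D3(BJ)/def2-SVP in the gas phase.

Last, we look at where the step leads. The path shows a 5.4 kcal/mol reaction energy between the minima at the two ends of the path, in electronic energy at ωB97M-V/def2-TZVP//B3LYP-D3(BJ)/def2-SVP in the gas phase. We also note a 13.7 kcal/mol reaction energy between the minima at the two ends of the path, in electronic energy at B3LYP-D3(BJ)/def2-SVP in the gas phase. The two sides show a -1.0 kcal/mol reaction energy between the separate, relaxed molecules of the two sides, in electronic energy at ωB97M-V/def2-TZVP//B3LYP-D3(BJ)/def2-SVP in the gas phase. The blind forecast of -6.0 kcal/mol for the reaction energy in electronic energy between the separate, relaxed molecules of the two sides at ωB97M-V/def2-TZVP//B3LYP-D3(BJ)/def2-SVP in the gas phase was 5.0 kcal/mol too low.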